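The problem as set. Take `[H]/N=[C:9]1/C[CH:2]1[OH:1].O=[C:7]=[O:4]>>[H]/N=[C:9](/C[CH:2]=[O:1])[C:7](=O)[OH:4]`. How high is the barrier, and which of C9-C2 and O4-H1 is further along at the transition state? The energies are electronic energies at B3LYP-D3/TZVP in the gas phase, each side as the set optimised it, each molecule on its own: the energies and the saddle point come from the RGD1 data set, which assigned the saddle point to this reaction with a trained classifier and reports no path followed from it at a DFT level. Ours are the bond orders (Wiberg, IAO basis) and the IAO charges, at B3LYP-D3(BJ)/def2-SVP on the set's geometries.

I read the structures. The reactant `[H]/N=[C:9]1/C[CH:2]1[OH:1]` is a three-membered ring with a hydroxyl group on C2 and an imine at C9. The partner is `O=[C:7]=[O:4]`. The product `[H]/N=[C:9](/C[CH:2]=[O:1])[C:7](=O)[OH:4]` is an open chain. Two bonds form: C7-C9 forms and O4-H1 forms. Two bonds break: C9-C2 breaks and O1-H1 breaks. C2-O1 rises to a double bond, and C7-O4 drops to a single bond. The reacting atoms form a ring of six atoms at the transition state.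

What would one expect from the drawings alone? The forecaster reasoned that opening the small ring and making an aldehyde should help. It thought that the linear partner is a poor electrophile and that bending it should be costly. The forecaster argued that three changes would have to be synchronised, so the barrier should stay up. It expected C7-C9 to be long at the saddle point, since the electrophile was thought to be weak. It pictured H1 roughly between its two oxygens, with O1-H1 expected to be stretched.

Now the height. The calculation gives a barrier above the separate reactants that comes to 38.2 kcal/mol. On that number: the blind forecast of 35.0 kcal/mol for the barrier was 3.2 kcal/mol too low. Beside it stands a reaction energy of -24.3 kcal/mol. The way back has a reverse barrier of 62.5 kcal/mol above the product.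

Next the geometry. The optimised saddle point has C7-C9 at 2.23 Å and O4-H1 at 1.36 Å and C9-C2 at 2.00 Å and O1-H1 at 1.08 Å at the transition state. The forecast of 2.02 Å for C7-C9 was 0.21 Å too short. For the hydroxyl bond, the forecast of 1.20 Å for O1-H1 was 0.12 Å too long, which counts as a hit.

How far has each bond come? On the ring bond: C9-C2 has made 64% of its change in bond order. On the new bond to hydrogen: O4-H1 has made 38% of its change in bond order. I commit: at the transition state, O4-H1 is less advanced than C9-C2.

Answer: a barrier of 38.2 kcal/mol above the separate reactants at B3LYP-D3/TZVP; C9-C2 further along than O4-H1 at the transition state.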